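`[CH:7]#[N+:1][O-:2].C[C:9](c1ccc(OC(F)(F)F)cc1)=[S:6]`

Five atoms make up the ring at the saddle point: C7, N1, O2, C9 and S6. I write the step out to see how they get there: `[CH:7]#[N+:1][O-:2].C[C:9](c1ccc(OC(F)(F)F)cc1)=[S:6]>>C[C@@:9]1(c2ccc(OC(F)(F)F)cc2)[O:2][N:1]=[CH:7][S:6]1`. I read the left side first. C7 carries one hydrogen and a triple bond to N1. N1 carries O2, with a plus charge on N1 and a minus charge on O2. In the other molecule, C9 holds a methyl group, a benzene ring with a trifluoromethoxy group at the para position, and a double bond to S6. Now the right side. C7-S6 forms and O2-C9 forms, so two new bonds close the ring. S6-C9 drops to a single bond. C7 and N1 share a double bond in the product. As drawn, from left to right, this step is a 1,3-dipolar cycloaddition of a nitrile oxide to a thiocarbonyl group.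

Next I fix the ground under the energies. The saddle point and the minima on both sides were optimised at B3LYP-D3(BJ)/def2-SVP, in gas phase. Every other level is a single point on those geometries. Two questions are open. How high is the barrier? How far does that number differ from level to level? What follows is electronic energy at B3LYP-D3(BJ)/def2-SVP in the gas phase wherever nothing else is named, with each barrier counted from the separated molecules. The calculation finds a barrier of 2.1 kcal/mol in electronic energy above the separated molecules at B3LYP-D3(BJ)/def2-SVP in the gas phase. What separates the two sides of the step? The answer is a reaction energy of -36.6 kcal/mol in electronic energy between the separate, relaxed molecules of the two sides at B3LYP-D3(BJ)/def2-SVP in the gas phase.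

Now the other levels, one name at a time. I start with B3LYP/6-31G(d). For the saddle point, I take a barrier of 7.7 kcal/mol in electronic energy above the separated molecules at B3LYP/6-31G(d)//B3LYP-D3(BJ)/def2-SVP in the gas phase. For the two sides, the entry is a reaction energy of -34.2 kcal/mol in electronic energy between the separate, relaxed molecules of the two sides at B3LYP/6-31G(d)//B3LYP-D3(BJ)/def2-SVP in the gas phase. I note the shift each time. Going from B3LYP-D3(BJ)/def2-SVP to B3LYP/6-31G(d)//B3LYP-D3(BJ)/def2-SVP, in electronic energy in the gas phase, raises the barrier, counted from the separated molecules, by 5.6 kcal/mol.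

Then I move on to PBE0-D3(BJ)/def2-TZVP. The saddle point now has a barrier of 4.0 kcal/mol in electronic energy above the separated molecules at PBE0-D3(BJ)/def2-TZVP//B3LYP-D3(BJ)/def2-SVP in the gas phase. The two sides are separated by a reaction energy of -41.9 kcal/mol in electronic energy between the separate, relaxed molecules of the two sides at PBE0-D3(BJ)/def2-TZVP//B3LYP-D3(BJ)/def2-SVP in the gas phase. Again the shift. Going from B3LYP-D3(BJ)/def2-SVP to PBE0-D3(BJ)/def2-TZVP//B3LYP-D3(BJ)/def2-SVP, in electronic energy in the gas phase, raises the barrier, counted from the separated molecules, by 1.9 kcal/mol.

One name remains: ωB97X-D/6-311+G(d,p). Here I find a barrier of 7.4 kcal/mol in electronic energy above the separated molecules at ωB97X-D/6-311+G(d,p)//B3LYP-D3(BJ)/def2-SVP in the gas phase. The two sides come with a reaction energy of -40.8 kcal/mol in electronic energy between the separate, relaxed molecules of the two sides at ωB97X-D/6-311+G(d,p)//B3LYP-D3(BJ)/def2-SVP in the gas phase. One shift is left to write down. Going from B3LYP-D3(BJ)/def2-SVP to ωB97X-D/6-311+G(d,p)//B3LYP-D3(BJ)/def2-SVP, in electronic energy in the gas phase, raises the barrier, counted from the separated molecules, by 5.3 kcal/mol.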